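The case is the reaction `COC/[CH:4]=[CH:8]/[CH:3]=[CH:9]/C.FC[CH:1]=[O:2]>>COC[C@@H:4]1[CH:8]=[CH:3][C@H:9](C)[O:2][C@H:1]1CF`. In the open-chain partner, C4 and C9 are the two ends of a conjugated run of four carbons, C4=C8 and C3=C9, joined through C8-C3. C4 carries the methoxymethyl group and C9 carries a methyl group, while C8 and C3 bear only hydrogen. The second partner is an aldehyde: C1 is double-bonded to O2 and carries the fluoromethyl group. Two bonds form, C4-C1 and C9-O2, and the drawn product is a six-membered ring holding one oxygen. C1-O2 drops to a single bond. C4-C8 drops to a single bond, C3-C9 drops to a single bond, and C8-C3 rises to a double bond.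

As drawn, from left to right, this step is a hetero-Diels-Alder reaction of a diene with a heterodienophile. At the saddle point the reacting atoms form a ring of six atoms, and its shape is exo. The saddle point and the minima on both sides were optimised at B3LYP-D3(BJ)/def2-SVP; each remaining level is a single point on those structures.

How high is the barrier, what reaction energy separates the two sides, and how far do these numbers differ from level to level? Unless the sentence names something else, read every energy as electronic energy at B3LYP-D3(BJ)/def2-SVP in the gas phase and every barrier as measured from the separated molecules. The calculation gives a barrier of 16.2 kcal/mol in electronic energy above the separated molecules at B3LYP-D3(BJ)/def2-SVP in the gas phase. Between the two sides it finds a reaction energy of -29.4 kcal/mol in electronic energy between the separate, relaxed molecules of the two sides at B3LYP-D3(BJ)/def2-SVP in the gas phase.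

Next come the single points on these structures. The first set yields a barrier of 21.3 kcal/mol in electronic energy above the separated molecules at M06-2X/6-311+G(d,p)//B3LYP-D3(BJ)/def2-SVP in the gas phase. For the two sides of the step, the same treatment yields a reaction energy of -31.5 kcal/mol in electronic energy between the separate, relaxed molecules of the two sides at M06-2X/6-311+G(d,p)//B3LYP-D3(BJ)/def2-SVP in the gas phase. With B3LYP-D3(BJ)/def2-SVP as the reference, M06-2X/6-311+G(d,p)//B3LYP-D3(BJ)/def2-SVP gives a barrier, counted from the separated molecules, that is 5.1 kcal/mol higher, in electronic energy in the gas phase.

A further set of single points remains. The saddle point here comes out with a barrier of 18.9 kcal/mol in electronic energy above the separated molecules at PBE0-D3(BJ)/def2-TZVP//B3LYP-D3(BJ)/def2-SVP in the gas phase. The two sides are separated by a reaction energy of -30.7 kcal/mol in electronic energy between the separate, relaxed molecules of the two sides at PBE0-D3(BJ)/def2-TZVP//B3LYP-D3(BJ)/def2-SVP in the gas phase. With B3LYP-D3(BJ)/def2-SVP as the reference, PBE0-D3(BJ)/def2-TZVP//B3LYP-D3(BJ)/def2-SVP gives a barrier, counted from the separated molecules, that is 2.7 kcal/mol higher, in electronic energy in the gas phase.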